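Student: How high is the barrier when this nitrile oxide adds to this alkene, and how far does that height differ from one setting of the calculation to the next?

Tutor: The ring of atoms in which the bonds change can be read from the reaction as drawn: `CC(=O)[C:8]#[N+:9][O-:6].C[C:1](C(F)(F)F)=[CH2:4]>>CC(=O)[C:8]1=[N:9][O:6][C@@:1](C)(C(F)(F)F)[CH2:4]1`. At the saddle point the reacting atoms form a ring of five: C8, N9 and O6 from one partner, C4 and C1 from the other. Take the partners one at a time. The nitrile oxide is `CC(=O)[C:8]#[N+:9][O-:6]`. Its reacting atoms run in a chain from C8 through N9 to O6: C8 is triply bonded to N9, N9 carries a formal positive charge, O6 carries a formal negative charge, and C8 also bears the acetyl group. The alkene is `[CH2:4]=[C:1](C)C(F)(F)F`. Its two reacting atoms are joined by a double bond: C4 is the methylene end, and C1 bears a methyl group and a trifluoromethyl group. Now bring the two partners to each other. Each end of the chain meets one end of the double bond, and the drawn product gives the pairing: C8-C4 forms at the methylene end, and O6-C1 forms at the carbon with the two substituents. Two bonds form in this one step. In the same step C8-N9 drops to a double bond and C4-C1 drops to a single bond. N9-O6 is drawn as a single bond on both sides of the arrow. The product is `CC(=O)[C:8]1=[N:9][O:6][C@@:1](C)(C(F)(F)F)[CH2:4]1`, a ring of five atoms as drawn, with no formal charge left on N9 or O6. The acetyl group stays on C8, outside the ring, and C1 now carries four different groups: O6, C4, the methyl group and the trifluoromethyl group.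

Each number in a solvent rests on single points at the gas-phase geometries, in electronic energy at B3LYP-D3(BJ)/def2-SVP, and is set against the gas phase; the barrier is counted from the complex of the two partners; up to 0.5 kcal/mol counts as about the same. The step comes out with a barrier of 11.3 kcal/mol in the gas phase. C8 bears the acetyl group in the reactant and in the product alike. For acetonitrile, the conductor-like model leaves the barrier unchanged to the tenth of a kcal/mol; SMD lowers it by 0.2 kcal/mol: both count as about the same as in the gas phase. C1 bears the trifluoromethyl group on both sides of the arrow as well. For toluene, the conductor-like model leaves the barrier unchanged to the tenth of a kcal/mol; SMD leaves it unchanged to the tenth of a kcal/mol: both count as about the same as in the gas phase. In the conductor-like model the barrier comes out about the same in acetonitrile and in toluene: 0.0 kcal/mol apart. Charges are IAO charges. The labelled atoms are C8, N9 and O6 of the nitrile oxide and C1 and C4 of the alkene, and at them C8-C4 and O6-C1 form, C8-N9 drops to a double bond and C4-C1 drops to a single bond. At the transition state the labelled atoms bear 0.19 e less charge, signs aside, than at the reactant end of the path. Take 100 steps computed alike whose labelled atoms bear over 0.10 e less charge, signs aside, at the transition state: acetonitrile in the conductor-like model lowers the barrier in 31 of them, leaves it about the same in 36 and raises it in 33; this step is among the 36 with about the same barrier; in SMD acetonitrile leaves this step's barrier about the same.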